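Which bonds change at the transition state of the step `C[C@@H](O)CNC(=O)C[C@H]1O[C@@H](C[N:9](CCC[CH2:4][Br:6])Cc2nc3ccccc3[nH]2)[C@H]2OC(C)(C)O[C@H]21>>C[C@@H](O)CNC(=O)C[C@H]1O[C@@H](C[N+:9]2(Cc3nc4ccccc4[nH]3)CCC[CH2:4]2)[C@H]2OC(C)(C)O[C@H]21.[Br-:6]`, and how high is its barrier?

N9 is a tertiary amine nitrogen with three carbon groups: a methylene group on an oxygen-containing ring, a methylene group on a benzimidazole ring, and a chain of four carbons. That chain has C4 at its far end, and C4 carries Br6 and two hydrogens. N9-C4 forms and C4-Br6 breaks. The new ring of the product has five members and carries a formal positive charge; bromide stands beside it as an anion. What happens here is a displacement of bromide by an amine of the same chain, which closes a ring.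

From the structures the forecaster reasoned that two neutral ends would become a cation and an anion. It thought that only their mutual attraction and the molecule itself would stabilise the developing charges. That should raise the barrier. The short tether should also bend the angle at C4 between the incoming nitrogen and the departing bromine. The forecaster judged that the groups on N9 would slightly weaken its attack. The primary carbon and the good leaving group should lower the barrier. The forecaster thought that the benzimidazole ring hydrogen might reach the departing bromide and lower it further. It reasoned that charge separation would have to be extensive at the saddle point, so it expected a greatly stretched C4-Br6 and a fairly short N9-C4.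

The optimised structure of the saddle point has 2.07 Å for N9-C4 and 2.43 Å for C4-Br6 at the saddle point. For comparison, the computation finds a C4-Br6 distance of 1.95 Å in the path's first minimum and an N9-C4 distance of 1.51 Å at the path's product end. For the bond that forms, the blind guess of 2.05 Å for N9-C4 at the saddle lay 0.02 Å too short. The guess of 2.60 Å for C4-Br6 turned out 0.17 Å too long.

The bond orders are Wiberg values, from GFN2-xTB. The transition state shows N9-C4 with a bond order of 0.29 in the transition state beside C4-Br6 with a bond order of 0.59.

OrbMol v2 (a neural network potential) gave the energies and coordinates. Turning to the energy, the scale is gas-phase electronic energy, from the path's first minimum, save where noted. The step has a barrier of 21.3 kcal/mol. The blind guess of 24.0 kcal/mol for the barrier ended up 2.7 kcal/mol too high. The step closes with a reaction energy of -13.1 kcal/mol, from one end of the path to the other, where the products remain together as an ion pair. The barrier comes from a single starting conformer. The potential was fitted to ωB97M-V/def2-TZVPD.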